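Start with what sits around the reacting atoms in `CCOc1ccc[n:3]c1.C[CH2:2][Br:9]>>CCOc1ccc[n+:3]([CH2:2]C)c1.[Br-:9]`. The ring is six-membered, with five carbons and one nitrogen. That nitrogen is N3: two ring carbons as neighbours, nothing else on it. One ring carbon separates N3 from the carbon that carries the ethoxy group. Now the other partner. C2 is a methylene carbon with a methyl group on one side and Br9 on the other. Two bonds are in play: N3-C2 forms and C2-Br9 breaks. On the right of the arrow N3 has a formal positive charge and carries the ethyl group, while Br9 stands alone as an anion. The ethoxy group and the ring carbons appear in neither change. The step drawn here, read from left to right, is a Menshutkin-type alkylation of an azine at nitrogen by an alkyl halide.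

The forecaster reasoned that charge would have to build up between two neutral partners before the medium could pay anything back. It judged that the ethoxy group would have scarcely any net effect on the barrier, and it thought the methyl group on C2 would raise that barrier somewhat. The forecaster expected C2-Br9 to change before N3-C2. It reasoned that bromide should depart readily once charge begins to separate, while it thought N3 would have to come close before its lone pair overlapped well. The forecaster pictured a late transition state, closer to the ion pair than to the complex of the neutral partners. It concluded that the path would run in one stage through a single transition state.

Before any energy, the bookkeeping: barriers are counted from the complex of the two partners; unless something else is named they are given in electronic energy, in a conductor-like polarizable continuum model of acetonitrile, at B3LYP-D3(BJ)/ma-def2-SVP (with p functions on hydrogen); the geometries were optimised in that medium too. By bond order is meant the Wiberg bond order in the IAO basis.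

Where does the transition state lie? The transition state lies at 43% of the stretch of the path in which the bonds change. Stay there and look at N3, C2 and Br9. 43% into the stretch of the path in which the bonds change, the electronic energy at B3LYP-D3(BJ)/ma-def2-SVP (with p functions on hydrogen) in a conductor-like polarizable continuum model of acetonitrile stands at 15.6 kcal/mol above the complex of the two partners; N3-C2 is 2.24 Å long (bond order 0.28), C2-Br9 is 2.49 Å long (0.48).

How high is that saddle point? The calculation gives a barrier in electronic energy above the complex of the two partners at ωB97M-V/def2-TZVP//B3LYP-D3(BJ)/ma-def2-SVP (with p functions on hydrogen) in a conductor-like polarizable continuum model of acetonitrile that comes to 20.3 kcal/mol. The path itself has a barrier in electronic energy above the complex of the two partners at B3LYP-D3(BJ)/ma-def2-SVP (with p functions on hydrogen) in a conductor-like polarizable continuum model of acetonitrile that comes to 15.6 kcal/mol. The blind forecast of 23.0 kcal/mol for the barrier in electronic energy above the complex of the two partners at B3LYP-D3(BJ)/ma-def2-SVP (with p functions on hydrogen) in a conductor-like polarizable continuum model of acetonitrile was 7.4 kcal/mol too high.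

As for position, the blind forecast that the transition state would be late does not hold: judged by how far the bond changes have come at the transition state, 40% on average (under 40% early, over 60% late), the transition state is central; the per cent of the stretch says where it lies on the way, which is another measure. Now the sequence. The blind forecast that C2-Br9 would change before N3-C2 along the path has the numbers leaning in its favour: they put C2-Br9 ahead, though not by enough on every measure for a firm call.

Keep N3-C2 and C2-Br9 in view. 75% into the stretch of the path in which the bonds change, the electronic energy at B3LYP-D3(BJ)/ma-def2-SVP (with p functions on hydrogen) in a conductor-like polarizable continuum model of acetonitrile stands at 6.5 kcal/mol above the complex of the two partners; N3-C2 is 1.89 Å long (bond order 0.65), C2-Br9 is 2.81 Å long (0.13).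

Note that at 75% of that stretch the path is not yet at its end: the energy there lies 30.5 kcal/mol above the minimum at the product end of the path. For the whole step the calculation finds a -24.0 kcal/mol reaction energy in electronic energy between the minima at the two ends of the path at B3LYP-D3(BJ)/ma-def2-SVP (with p functions on hydrogen) in a conductor-like polarizable continuum model of acetonitrile. The blind forecast that the path would run in one stage holds: the path runs in one stage.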